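The forecaster could see the structures, the bonds that change, the level and the medium. It could see no number of the calculation. I start where it started, with the drawing: `O=c1o[cH:7][c:4](C(F)(F)F)[cH:9][cH:3]1.c1coc([C:8]#[CH:5])n1>>O=C1O[C@@H:7]2[C:4](C(F)(F)F)=[CH:9][C@H:3]1[CH:5]=[C:8]2c1ncco1`.

The step drawn here, read from left to right, is a Diels-Alder reaction of a 2-pyrone with an alkyne. Partner A is `O=c1[cH:3][cH:9][c:4](C(F)(F)F)[cH:7]o1`, which bears C3, C4, C7 and C9, and partner B is `[CH:5]#[C:8]c1ncco1`, which bears C5 and C8.

I read the ring of partner A. C3 is bonded to the carbonyl carbon. C7 is bonded to the ring oxygen. C4 carries the trifluoromethyl group, and C9 carries only hydrogen. Now partner B. C5 is the terminal alkyne carbon. C8 carries the oxazolyl group. Two bonds form: C3-C5 and C7-C8. In the product the ester group bridges C3 and C7. C9-C4 is drawn there as a double bond, and C5-C8 is drawn double as well.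

Now the forecaster's reasoning, step by step. The forecaster reasoned that the pyrone ring would have to give up its delocalization. It expected an alkyne to be a poor partner as well. The forecaster judged that the trifluoromethyl group would pull electron density from partner A. It reasoned that the oxazolyl group would pull electron density from partner B. The forecaster concluded that neither partner would polarize the other strongly, and it guessed its barrier above the complex of the two partners from that.

For the lengths, the forecaster argued that the oxazolyl group on C8 could carry developing charge. It reasoned that C5 should therefore engage C3, which it mistook for the electrophilic end of the pyrone; that end is in fact C7. The forecaster expected C7 to meet C8 more distantly, and it concluded that C3-C5 would be the shorter of the two forming bonds and C7-C8 the longer. On the look of the saddle point, the forecaster pictured both bonds still long and the alkyne only beginning to bend, and it concluded that the transition state would be central.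

I turn to the calculation. It finds a saddle point with a single imaginary frequency of 477i cm-1. The path has a single stage.

I take the lengths one bond at a time. The optimised structure has C3-C5 measuring 2.26 Å at the transition state. The forecast of 2.15 Å for C3-C5 is 0.11 Å shorter than the calculated value and counts as a hit. Now the bond at C7. There I find C7-C8 measuring 2.21 Å. The forecast of 2.45 Å for C7-C8 is 0.24 Å longer than the calculated value. Side by side, C3-C5 at the transition state, 2.26 Å, is longer than C7-C8, 2.21 Å. For scale, I set beside them C3-C5 measuring 1.52 Å at the product end of the path and C7-C8 measuring 1.52 Å.

How far have the bonds come? The charges are IAO charges and the bond orders are of Wiberg's kind, in the IAO basis, at B3LYP-D3(BJ)/def2-SVP. The forming pair shows C3-C5 with a bond order of 0.32 at the transition state and C7-C8 with a bond order of 0.32. C3-C5 has covered 32% of the way to its product bond order, and C7-C8 has covered 33% of the way to its product bond order. The two forming bonds have made 32% of their change in bond order on average, with a synchronicity of 0.99 at the transition state. At the transition state, C7-C8 and C3-C5 are about equally far along. Around the old ring I read C9-C4 with a bond order of 1.41 at the transition state, C3-C9 with a bond order of 1.41 and C4-C7 with a bond order of 1.34. The alkyne unit shows C5-C8 with a bond order of 2.38. The blind forecast that the transition state would be central does not hold: this is an early transition state.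

Next, the frontier orbitals. The gap from the HOMO of partner B to the LUMO of partner A at B3LYP-D3(BJ)/def2-SVP, 4.4 eV, is smaller than the gap from the HOMO of partner A to the LUMO of partner B at B3LYP-D3(BJ)/def2-SVP, 6.0 eV. Across the two partners, partner A has given up 0.03 e of charge at the transition state, and partner B has taken up 0.03 e of charge at the transition state.

Now the energies. Barriers are counted from the complex of the two partners; unless something else is named they are given in electronic energy, in the gas phase, at ωB97M-V/def2-TZVP//B3LYP-D3(BJ)/def2-SVP. What does each partner pay? The electronic distortion energy of partner B at B3LYP-D3(BJ)/def2-SVP in the gas phase, 13.3 kcal/mol, is smaller than that of partner A, 18.7 kcal/mol. The 18.7 kcal/mol of electronic energy to distort partner A, the 13.3 kcal/mol of electronic energy to distort partner B and the electronic interaction energy of -18.1 kcal/mol between them add up to the barrier of 13.9 kcal/mol in electronic energy above the separated molecules at B3LYP-D3(BJ)/def2-SVP in the gas phase.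

Next, the surrounding medium. Going from the gas phase to the SMD (solvation model based on density) continuum model of acetonitrile at B3LYP-D3(BJ)/def2-SVP, in electronic energy, raises the barrier, counted from the separated molecules, by 1.7 kcal/mol. Going from the gas phase to the SMD (solvation model based on density) continuum model of toluene at B3LYP-D3(BJ)/def2-SVP, in electronic energy, moves the barrier, counted from the separated molecules, by 0.8 kcal/mol, which counts as about the same.

The whole step comes to a reaction energy of -38.6 kcal/mol in electronic energy between the minima at the two ends of the path at ωB97M-V/def2-TZVP//B3LYP-D3(BJ)/def2-SVP in the gas phase. What remains is the height of the climb. A cross-check comes as a barrier of 26.8 kcal/mol in electronic energy above the complex of the two partners at M06-2X/def2-TZVP//B3LYP-D3(BJ)/def2-SVP in the gas phase. Last stands a barrier of 26.4 kcal/mol in electronic energy above the complex of the two partners at ωB97M-V/def2-TZVP//B3LYP-D3(BJ)/def2-SVP in the gas phase. The blind forecast of 27.0 kcal/mol for the barrier in electronic energy above the complex of the two partners at ωB97M-V/def2-TZVP//B3LYP-D3(BJ)/def2-SVP in the gas phase lies 0.6 kcal/mol over the calculated value and counts as a hit.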